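Start with the drawing. The aldehyde `[O:1]=[CH:4]Cc1ccncc1` has a chain ending in a pyridine ring on its carbonyl carbon C4, and that part stays the same in both reactions. The diene `[CH2:8]=[CH:3]/[CH:2]=[CH:5]/OC` has a methoxy group on its end carbon C5, while the diene of the hydrogen member, `C=CC=C`, has a plain hydrogen in that place. The methoxy reaction is drawn as `CO/[CH:5]=[CH:2]/[CH:3]=[CH2:8].c1cc(C[CH:4]=[O:1])ccn1>>CO[C@H:5]1[CH:2]=[CH:3][CH2:8][C@H:4](Cc2ccncc2)[O:1]1`. Two bonds form, C8-C4 and C5-O1, and a six-membered ring closes. C3-C2 rises to a double bond, and C4-O1, C8-C3 and C2-C5 each drop to a single bond. The one change therefore sits directly on C5, an atom that gains a new bond.

The forecaster reasoned that electron density would flow from the diene into the carbonyl, and that a richer diene should lower the barrier. It expected the oxygen on C5 to line up the polarisation of both partners. It also expected a small penalty from the group at C5. The forecaster expected the electronic gain to outweigh that penalty, so that the methoxy member would have the lower barrier. It guessed a figure for the gap as well.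

Unless something else is named, barriers are counted from the separated molecules and given in electronic energy, in the gas phase, at ωB97M-V/def2-TZVP//B3LYP-D3(BJ)/def2-SVP. The blind forecast that the methoxy member would have the lower barrier holds: the barrier in electronic energy above the separated molecules at ωB97M-V/def2-TZVP//B3LYP-D3(BJ)/def2-SVP in the gas phase for the methoxy member, 16.2 kcal/mol, is lower than that for the hydrogen member, 24.4 kcal/mol. On the size of the gap, the blind forecast of 4.0 kcal/mol for the gap by which the methoxy member would lie below the other, both barriers taken in electronic energy above the separated molecules at ωB97M-V/def2-TZVP//B3LYP-D3(BJ)/def2-SVP in the gas phase, came out 4.2 kcal/mol too small. In the calculation, with the methoxy group on C5, the barrier in electronic energy above the separated molecules at ωB97M-V/def2-TZVP//B3LYP-D3(BJ)/def2-SVP in the gas phase of the methoxy member lies 8.2 kcal/mol below that of the hydrogen member. For comparison, the barrier in electronic energy above the separated molecules at B3LYP-D3(BJ)/def2-SVP in the gas phase for the methoxy member, 10.9 kcal/mol, is lower than that for the hydrogen member, 18.5 kcal/mol.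

Now to the two transition states, beginning with the bond at the changed carbon, C5-O1. In the optimised structures, C5-O1 at the transition state of the hydrogen member, 2.05 Å, is shorter than that bond at the transition state of the methoxy member, 2.19 Å. Bond orders are Wiberg bond orders in the IAO basis, at B3LYP-D3(BJ)/def2-SVP. On that count, the share of its change in bond order that C5-O1 has made at the transition state of the hydrogen member, 36%, is larger than that at the transition state of the methoxy member, 24%.

The other new bond is C8-C4, running from the methylene end of the diene to the carbonyl carbon. Here C8-C4 at the transition state of the methoxy member, 2.00 Å, is shorter than that bond at the transition state of the hydrogen member, 2.05 Å, and the share of its change in bond order that C8-C4 has made at the transition state of the hydrogen member, 47%, and that at the transition state of the methoxy member, 50%, are about the same. Comparing the two new bonds inside one member, at the transition state of the methoxy member, C8-C4 is further along than C5-O1.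

As for where each saddle point sits on its path, the transition state of the methoxy member is early, and the transition state of the hydrogen member is central. At the end of the step, the reaction energy in electronic energy between the separate, relaxed molecules of the two sides at ωB97M-V/def2-TZVP//B3LYP-D3(BJ)/def2-SVP in the gas phase for the methoxy member, -34.1 kcal/mol, is lower than that for the hydrogen member, -29.0 kcal/mol.

Does the C5-O1 distance at the transition state go along with the barrier in this pair?

In this pair the lower barrier in electronic energy above the separated molecules at ωB97M-V/def2-TZVP//B3LYP-D3(BJ)/def2-SVP in the gas phase goes with the longer C5-O1 distance at the transition state.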